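A: Four bonds change in `COc1cccc(-c2cc[c:4](-[c:1]3[n:3][o:8][c:2](=O)[o:7]3)cn2)c1>>COc1cccc(-c2cc[c:4]([N:3]=[C:1]=[O:7])cn2)c1.O=[C:2]=[O:8]`: C4-N3 forms, and C4-C1, N3-O8 and C2-O7 break.

B: The step drawn here, read from left to right, is a loss of carbon dioxide from a dioxazolone to an isocyanate (the Lossen type).

A: The five-membered ring of the reactant comes apart. C2 leaves with O8 and its carbonyl oxygen as carbon dioxide, and O8-C2 rises to a double bond. C1 stays bonded to N3 and O7, and C1-O7 rises to a double bond. C4, in the pyridine ring, ends up bonded to N3.

B: So one molecule gives two. How high is the saddle point for this change, and where was it located?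

A: The saddle point and the minima on both sides were optimised at B3LYP-D3(BJ)/def2-SVP, and every other level here is a single point on those geometries. What follows is electronic energy at B3LYP-D3(BJ)/def2-SVP in the gas phase wherever nothing else is named, with each barrier counted from the reactant at its lowest located minimum. For this step the calculation finds a 42.5 kcal/mol barrier in electronic energy above the reactant at its lowest located minimum at B3LYP-D3(BJ)/def2-SVP in the gas phase. Alongside it stands a reaction energy of -41.2 kcal/mol in electronic energy between the separate, relaxed molecules of the two sides at B3LYP-D3(BJ)/def2-SVP in the gas phase.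

B: That is one level. How far do the barrier and the reaction energy differ at the single points? Start with B3LYP/def2-SVP.

A: There the step has a 42.7 kcal/mol barrier in electronic energy above the reactant at its lowest located minimum at B3LYP/def2-SVP//B3LYP-D3(BJ)/def2-SVP in the gas phase. The two sides are separated by a reaction energy of -44.7 kcal/mol in electronic energy between the separate, relaxed molecules of the two sides at B3LYP/def2-SVP//B3LYP-D3(BJ)/def2-SVP in the gas phase. In electronic energy in the gas phase, the change from B3LYP-D3(BJ)/def2-SVP to B3LYP/def2-SVP//B3LYP-D3(BJ)/def2-SVP moves the barrier, counted from the reactant at its lowest located minimum, by 0.2 kcal/mol, which counts as about the same.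

B: Now another functional: what does PBE0-D3(BJ)/def2-SVP give?

A: The saddle point comes out with a 50.0 kcal/mol barrier in electronic energy above the reactant at its lowest located minimum at PBE0-D3(BJ)/def2-SVP//B3LYP-D3(BJ)/def2-SVP in the gas phase. For the two sides we have a reaction energy of -35.9 kcal/mol in electronic energy between the separate, relaxed molecules of the two sides at PBE0-D3(BJ)/def2-SVP//B3LYP-D3(BJ)/def2-SVP in the gas phase. In electronic energy in the gas phase, the change from B3LYP-D3(BJ)/def2-SVP to PBE0-D3(BJ)/def2-SVP//B3LYP-D3(BJ)/def2-SVP raises the barrier, counted from the reactant at its lowest located minimum, by 7.5 kcal/mol.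

B: Keep that functional and change the basis set. What stands at PBE0-D3(BJ)/def2-TZVP?

A: The same saddle point has a 47.2 kcal/mol barrier in electronic energy above the reactant at its lowest located minimum at PBE0-D3(BJ)/def2-TZVP//B3LYP-D3(BJ)/def2-SVP in the gas phase. The step as a whole carries a reaction energy of -36.8 kcal/mol in electronic energy between the separate, relaxed molecules of the two sides at PBE0-D3(BJ)/def2-TZVP//B3LYP-D3(BJ)/def2-SVP in the gas phase. In electronic energy in the gas phase, the change from B3LYP-D3(BJ)/def2-SVP to PBE0-D3(BJ)/def2-TZVP//B3LYP-D3(BJ)/def2-SVP raises the barrier, counted from the reactant at its lowest located minimum, by 4.7 kcal/mol.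

B: Two levels remain. What does M06-2X/6-311+G(d,p) give?

A: For the loss of carbon dioxide it gives a 47.4 kcal/mol barrier in electronic energy above the reactant at its lowest located minimum at M06-2X/6-311+G(d,p)//B3LYP-D3(BJ)/def2-SVP in the gas phase. Beside that stands a reaction energy of -41.8 kcal/mol in electronic energy between the separate, relaxed molecules of the two sides at M06-2X/6-311+G(d,p)//B3LYP-D3(BJ)/def2-SVP in the gas phase. In electronic energy in the gas phase, the change from B3LYP-D3(BJ)/def2-SVP to M06-2X/6-311+G(d,p)//B3LYP-D3(BJ)/def2-SVP raises the barrier, counted from the reactant at its lowest located minimum, by 4.9 kcal/mol.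

B: And ωB97M-V/def2-TZVP, on the same saddle point and minima?

A: Here the step shows a 45.3 kcal/mol barrier in electronic energy above the reactant at its lowest located minimum at ωB97M-V/def2-TZVP//B3LYP-D3(BJ)/def2-SVP in the gas phase. Its two sides are separated by a reaction energy of -38.1 kcal/mol in electronic energy between the separate, relaxed molecules of the two sides at ωB97M-V/def2-TZVP//B3LYP-D3(BJ)/def2-SVP in the gas phase. In electronic energy in the gas phase, the change from B3LYP-D3(BJ)/def2-SVP to ωB97M-V/def2-TZVP//B3LYP-D3(BJ)/def2-SVP raises the barrier, counted from the reactant at its lowest located minimum, by 2.8 kcal/mol.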